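A: Start with what is drawn. The reactant `C[C:2]1(C)N[C:5](=[O:3])O[C:7]1(O)[OH:6]` is a five-membered ring. C2 carries two methyl groups and sits between the ring nitrogen and C7. C7 bears two hydroxyl groups, one of them through O6 with H6 on it, and is tied to the ring oxygen. C5 lies between nitrogen and that ring oxygen and has a double bond to O3.

B: And the product?

A: `C[C:2]1(C)N[C:5]1(O[C:7](O)=[O:6])[OH:3]`. C2-C5 forms and C2-C7 breaks, so C2, the nitrogen and C5 make a three-membered ring. O6-H6 breaks and O3-H6 forms. C5-O3 drops to a single bond, and C7-O6 rises to a double bond. C7 ends outside the ring, hanging on the former ring oxygen.

B: What would one say from the structures alone?

A: The forecaster reasoned that the carbon skeleton would be the costly part. It reasoned that a carbon-carbon bond to a quaternary carbon has to be given up and that a small ring would be the outcome. The forecaster judged that the saddle point should therefore look like the product. The proton was expected to trail the carbon shift, since O3 should turn basic only once C5 has taken up the incoming carbon. The forecaster pictured a carbon migration phase and then a proton phase through one saddle point. The barrier was expected to exceed that of ordinary proton shifts.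

B: Then conventions, please, ahead of any value.

A: For the energies, the level is B3LYP-D3(BJ)/def2-SVP in the gas phase and the energies are given in electronic energy, unless something else is named; a barrier is counted from the minimum at the reactant end of the path. For the bonding measures, charges are IAO charges and bond orders are Wiberg bond orders in the IAO basis.

B: Where do the four reacting bonds stand at the start of the stretch?

A: Look at the two carbon-carbon distances and at where H6 sits: at 1% of the stretch of the path in which the bonds change the electronic energy at B3LYP-D3(BJ)/def2-SVP in the gas phase is 43.1 kcal/mol above the minimum at the reactant end of the path, with C2-C5 at 2.14 Å (bond order 0.03), O3-H6 at 2.05 Å (0.04), C2-C7 at 1.72 Å (0.83), O6-H6 at 0.98 Å (0.81).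

B: Next I want the top. Where is it, and how high?

A: On its place, the transition state lies at 66% of the stretch of the path in which the bonds change. The calculation finds a barrier in electronic energy above the minimum at the reactant end of the path at B3LYP-D3(BJ)/def2-SVP in the gas phase that comes to 86.8 kcal/mol. A single-point check on the same geometry gives a barrier in electronic energy above the minimum at the reactant end of the path at ωB97M-V/def2-TZVP//B3LYP-D3(BJ)/def2-SVP in the gas phase that comes to 89.4 kcal/mol.

B: How does that sit with the figure put forward blind?

A: The blind forecast of 55.0 kcal/mol for the barrier in electronic energy above the minimum at the reactant end of the path at B3LYP-D3(BJ)/def2-SVP in the gas phase lies 31.8 kcal/mol under the calculated value.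

B: And the character of the saddle point?

A: As to its position, the blind forecast that the transition state would be late does not hold: judged by how far the bond changes have come, the transition state is central.

B: Now the sequence. Which of the skeletal bonds can be set against the proton?

A: Two statements can be made. Along the path C2-C7 changes before O3-H6. Likewise, along the path C2-C5 changes before O6-H6.

B: Do the two bonds to H6 separate from each other?

A: Along the path O6-H6 and O3-H6 change together.

B: What of the new carbon-carbon bond against the new bond from O3 to H6?

A: For that pair, the blind forecast that C2-C5 would change before O3-H6 along the path stays open: the calculation does not settle it.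

B: Does the path show separate phases?

A: Concerning the shape of the path: the forecast that the path would run in two stages does not hold: the path has a single stage.

B: Finish at the product end. Where is H6, and what remains between C2 and C7?

A: The closing point of the stretch answers both: at 100% of the stretch of the path in which the bonds change the electronic energy at B3LYP-D3(BJ)/def2-SVP in the gas phase is 52.1 kcal/mol above the minimum at the reactant end of the path, with C2-C5 at 1.54 Å (bond order 0.88), O3-H6 at 1.00 Å (0.74), C2-C7 at 2.63 Å (0.00), O6-H6 at 1.67 Å (0.11).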